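The bond to be broken in `C[C:6]1=[C:9](C)[C@H:2](c2ccoc2)[C:1]1=O>>C[C:6](/[C:9](C)=[CH:2]/c1ccoc1)=[C:1]=O` is C1-C2, and three further bonds change their order: C1-C6, C9-C2 and C6-C9.

The step drawn here, read from left to right, is an electrocyclic ring opening of a cyclobutenone to a vinylketene.

The reactant is a cyclobutenone whose four ring atoms are C1, C2, C9 and C6, in that sequence around the ring. C1 is the carbonyl carbon: it bears the oxygen outside the ring through a double bond and is joined by single bonds to C2 and C6. C6 and C9 are the two alkene carbons of the ring, linked to one another by the drawn double bond, and each bears one methyl group. C2 is the saturated ring atom. It stands between C9 and C1 and bears a hydrogen and a furan ring, attached through a beta carbon of the furan. As drawn, C2 is a stereocentre of defined configuration, the one stereocentre of the molecule. None of the bonds of the furan ring or of the two methyl groups stands among those that change.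

When C1-C2 breaks, the ring is gone, and the four former ring carbons make up an open chain in the sequence C1, C6, C9, C2. C1-C6 rises to a double bond, and C1 is now the ketene carbon, bonded to C6 and to oxygen by two double bonds. C6-C9 drops to a single bond. C9-C2 rises to a double bond: this new alkene bears the methyl group on C9 and the hydrogen and the furan ring on C2, with C6 and the furan ring drawn trans across it, and C2 is no longer a stereocentre.

In this class one molecule passes through the saddle point; level, geometries and harmonic frequencies: B3LYP-D3(BJ)/def2-SVP; an ideal gas, 298.15 K, 1 atm; barriers count from the minimum at the reactant end of the path.

Added here are the changes in zero-point energy and thermal enthalpy and the entropy term, which is minus the temperature times the change in entropy.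

This reaction's barrier: 23.0 kcal/mol in electronic energy, 21.5 kcal/mol in free energy; the correction is -1.5 kcal/mol.

Over 96 counted reactions of the class: a median of -1.4 kcal/mol, -2.0 kcal/mol to -1.0 kcal/mol for four in five; here it lies inside that range.

Among these reactions a correction of -1.4 kcal/mol brought the electronic barrier to the one in free energy, within a margin of 0.6 kcal/mol, in at least four cases in five.

Here: 23.0 kcal/mol less 1.4 kcal/mol leaves 21.6 kcal/mol, against 21.5 kcal/mol computed: 0.1 kcal/mol apart, inside the margin.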